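The step on the bench drawing is `C/[CH:3]=[CH:6]\[C:2](O)=[N:7]/O>>C[C@H:3]1[N:7](O)[C:2](O)=[CH:6]1`. This step is classed by the bonds that change in it: a carbon-nitrogen bond forms, a carbon-carbon single bond becomes a double bond, a carbon-carbon double bond becomes a single bond and a carbon-nitrogen double bond becomes a single bond; the other members are steps that start from one molecule, taken from a public data set and computed anew, that share this pattern. The class takes in which changing bonds share an atom and leaves out all else in a structure; in size the members go up to 9 non-hydrogen atoms.

The bond to be made is C3-N7. In the same step C6-C3 drops to a single bond, C2-N7 drops to a single bond, and C2-C6 rises to a double bond. The starting molecule is an open chain: a methyl group on C3, then C6, C2 and N7 in a row, with double bonds between C3 and C6 and between C2 and N7, and a single bond between C6 and C2. C3 and C6 each carry one hydrogen. C2 carries a hydroxyl group and N7 carries a second hydroxyl group, so this end of the chain looks like an oxime with a hydroxyl group on its carbon. The new bond ties the two ends of that row to each other. At the saddle point the reacting atoms C3, C6, C2 and N7 form a ring of four atoms.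

The product has a ring of one nitrogen and three carbons, with its double bond between C2 and C6. N7 now bears C3, C2 and its hydroxyl group; C3 bears the methyl group, one hydrogen, C6 and N7, and is a stereocentre as drawn.

In this class one molecule passes through the saddle point; its barriers here are measured from the minimum at the reactant end of the path, at B3LYP-D3(BJ)/def2-SVP, gas phase, on that level's own geometries and harmonic frequencies. At absolute zero the vibrations still hold energy, the zero-point energy; its change up to the saddle point corrects the electronic barrier. This step's barrier is 68.3 kcal/mol in electronic energy and 66.5 kcal/mol with zero-point energy: a correction of -1.8 kcal/mol. In the 212 steps counted for this class the median correction is -1.3 kcal/mol, four in five from -2.0 kcal/mol to -0.8 kcal/mol; this step's correction lies inside that range. The rule to carry over: electronic barrier less 1.3 kcal/mol gives the barrier with zero-point energy, within 0.7 kcal/mol for at least four in five counted steps. Tried on this step: 68.3 kcal/mol with 1.3 kcal/mol taken off comes to 67.0 kcal/mol; the calculation gives 66.5 kcal/mol: 0.5 kcal/mol off, inside the margin.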